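Start with the groups around the reacting atoms, in the reaction as drawn: `C[C:9]1=[CH:4]CC[CH:2]=[CH:5]1.c1coc([CH:8]=[O:1])n1>>C[C:9]1=[CH:5][C@@H:2]2CC[C@H:4]1[O:1][C@@H:8]2c1ncco1`. Partner A is `C[C:9]1=[CH:4]CC[CH:2]=[CH:5]1`, which bears C2, C4, C5 and C9, and partner B is `[O:1]=[CH:8]c1ncco1`, which bears O1 and C8. A methyl group sits on C9, right next to C4, while C5, the neighbour of C2, carries only a hydrogen. C2 and C4 are also tied to each other through two methylene carbons, which closes a six-membered ring. On the other side, C8 is the aldehyde carbon: it is double-bonded to O1 and carries an oxazole ring.

The step drawn here, read from left to right, is a hetero-Diels-Alder reaction of a diene with a heterodienophile.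

Comparing the two sides of the drawing, two bonds form: C2-C8 and C4-O1. C5-C9 rises to a double bond. C2-C5, C9-C4 and C8-O1 each drop to a single bond. That leaves plenty to ask. How long are the two new bonds at the saddle point, and how far has each come? Do the bonds change in one stage or in two? Which partner gives electrons? How high is the barrier, and where does the step end?

At the transition state the reacting atoms form a ring of six atoms, and the shape is endo. The optimised structure has 2.09 Å for C2-C8 and 2.00 Å for C4-O1 at the transition state. The path ends with C2-C8 measuring 1.56 Å at the product end of the path and C4-O1 measuring 1.44 Å.

By bond order is meant the Wiberg bond order in the IAO basis, by charge the IAO charge, at B3LYP-D3(BJ)/def2-SVP. On that measure, C2-C8 has made 45% of its change in bond order at the transition state, and C4-O1 has made 39% of its change in bond order. The two forming bonds have made 42% of their change in bond order on average, and the saddle point is central. As for the shape of the path, along the path the bonds change in one stage.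

Now the electrons: partner A has given up 0.29 e of charge at the transition state, and partner B has taken up 0.29 e of charge at the transition state.

Next comes the price of the step. Energies are given in free energy (low modes after Grimme, 1 M) at ωB97M-V/def2-TZVP//B3LYP-D3(BJ)/def2-SVP in the gas phase and a barrier is counted from the separated molecules, unless something else is named. The calculation gives a barrier of 33.6 kcal/mol at ωB97M-V/def2-TZVP//B3LYP-D3(BJ)/def2-SVP in the gas phase, in free energy (low modes after Grimme, 1 M), above the separated molecules.

What does it cost to bend each partner into shape? The electronic distortion energy of partner B at B3LYP-D3(BJ)/def2-SVP in the gas phase, 11.7 kcal/mol, is smaller than that of partner A, 28.7 kcal/mol. Set against that cost stands an electronic interaction energy of -25.9 kcal/mol between the two distorted partners at the transition state at B3LYP-D3(BJ)/def2-SVP in the gas phase.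

And where does the step end? It ends with a -5.9 kcal/mol reaction energy at ωB97M-V/def2-TZVP//B3LYP-D3(BJ)/def2-SVP in the gas phase, in free energy (low modes after Grimme, 1 M), between the separate, relaxed molecules of the two sides.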